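The methyl member is drawn as `C/[CH:8]=[CH:9]/[CH:5]=[CH2:7].N#C[C:4](C#N)=[CH2:1]>>C[C@H:8]1[CH:9]=[CH:5][CH2:7][CH2:1][C:4]1(C#N)C#N`, and the nitro member has the diene `[CH2:7]=[CH:5]/[CH:9]=[CH:8]/[N+](=O)[O-]` in place of `[CH2:7]=[CH:5]/[CH:9]=[CH:8]/C`. The partner in both is `[CH2:1]=[C:4](C#N)C#N`. In both dienes the chain runs C8, C9, C5, C7. C7 is a bare methylene end, and C8 carries the group that varies. On the partner, C4 bears two cyano groups and C1 is a bare methylene end.

Where does the change sit? The methyl or nitro group stands on C8 itself, an atom that gains a bond. C8-C4 forms and C7-C1 forms, so a six-membered ring closes. C5-C9 rises to a double bond, while C7-C5, C9-C8 and C1-C4 each drop to a single bond.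

What should the group do to the barrier? The forecaster reasoned that the two cyano groups made the partner electron poor, so that the diene would have to donate into it. Positive charge should then gather around C8 in the transition state. A methyl group on C8 would be a donor and should ease that charge. A nitro group there was expected to pull electron density out of the diene and to sit on a carbon that must carry the charge. The forecaster concluded that the methyl member would have the lower barrier and that the gap would be a clear one.

Now the barriers. The setting, unless another is named: electronic energy, ωB97M-V/def2-TZVP//B3LYP-D3(BJ)/def2-SVP, the gas phase, with a barrier measured from the separated molecules. The blind forecast that the methyl member would have the lower barrier holds: the barrier in electronic energy above the separated molecules at ωB97M-V/def2-TZVP//B3LYP-D3(BJ)/def2-SVP in the gas phase for the nitro member, 19.2 kcal/mol, is higher than that for the methyl member, 10.3 kcal/mol. The barrier in electronic energy above the separated molecules at ωB97M-V/def2-TZVP//B3LYP-D3(BJ)/def2-SVP in the gas phase of the nitro member lies 8.9 kcal/mol above that of the methyl member. As to the size of that difference, the blind forecast of 7.0 kcal/mol for the gap by which the methyl member would lie below the other, both barriers taken in electronic energy above the separated molecules at ωB97M-V/def2-TZVP//B3LYP-D3(BJ)/def2-SVP in the gas phase, came out 1.9 kcal/mol too small, which counts as a hit.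

How far has each new bond come at the transition state? The group stands on C8. The next bond to ask about is C8-C4, set beside C7-C1. The bond orders are of Wiberg's kind, in the IAO basis, at B3LYP-D3(BJ)/def2-SVP. At the transition state of the methyl member, C8-C4 is less advanced than C7-C1. Turning to the nitro member, at the transition state of the nitro member, C7-C1 is further along than C8-C4.

How do the two members compare in the progress of these bonds? The two members are about the same in the mean share of their change in bond order that the two forming bonds have made, the share of its change in bond order that C7-C1 has made, the share of its change in bond order that C8-C4 has made and the synchronicity, all at the transition state. As for the place of the saddle point on the path, the transition state is early in both members.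

Where does the step end? The product of each member is a six-membered ring with C5-C9 as its double bond and the varied group on C8, beside the two cyano groups on C4. The reaction energy in electronic energy between the separate, relaxed molecules of the two sides at ωB97M-V/def2-TZVP//B3LYP-D3(BJ)/def2-SVP in the gas phase for the methyl member, -47.4 kcal/mol, is lower than that for the nitro member, -41.5 kcal/mol.

One comparison remains, with the method that gave the geometries. The barrier in electronic energy above the separated molecules at B3LYP-D3(BJ)/def2-SVP in the gas phase for the nitro member, 11.5 kcal/mol, is higher than that for the methyl member, 3.4 kcal/mol.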